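`CC[N+:7](=[CH2:2])[C-:6](C#N)[C:4](CC(C)C)=[O:1]>>CC[N:7]1[CH2:2][O:1][C:4](CC(C)C)=[C:6]1C#N`

`CC[N+:7](=[CH2:2])[C-:6](C#N)[C:4](C1CCCC1)=[O:1]>>CC[N:7]1[CH2:2][O:1][C:4](C2CCCC2)=[C:6]1C#N`

As drawn, from left to right, either reaction is a ring closure of an acyl azomethine ylide to a 4-oxazoline.

The isobutyl member and the cyclopentyl member differ in one group, the one on C4: in the isobutyl member that atom carries an isobutyl group, joined through its methylene carbon, and in the cyclopentyl member it carries a cyclopentyl ring, joined through a ring carbon. The rest of the two reactants is the same. Each reactant is an overall neutral molecule with separated formal charges. N7 bears the positive charge, carries an ethyl group and is double-bonded to the methylene carbon C2. C6 bears the negative charge, is bonded to N7 and carries a cyano group. C4 is the carbonyl carbon attached to C6, and O1 is its oxygen. In both reactions one bond forms, C2-O1, and none breaks as drawn. N7-C2 drops to a single bond, C4-O1 drops to a single bond, and C6-C4 rises to a double bond. The drawn products carry no formal charges. The varied group sits on C4, which neither gains nor loses a neighbour and stands next to O1, the atom that gains the new bond. Each product contains a five-membered ring. That ring runs through N7, C2, O1, C4 and C6, with the ethyl group on N7, the cyano group on C6 and the varied group on C4.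

A gap is called only where it is larger than 1.0 kcal/mol; the geometries come from B3LYP-D3(BJ)/def2-SVP for both kinds of energy, the harmonic frequencies from the same level; for either member a barrier is the height above the reactant at its lowest located minimum; the barriers are given at B3LYP-D3(BJ)/def2-SVP, in the gas phase, all of them; the free energies are for 298.15 K, each molecule taken as an ideal gas at 1 atm.

The isobutyl member's barrier stands at 8.8 kcal/mol and the cyclopentyl member's at 10.0 kcal/mol in electronic energy: the isobutyl member has the lower barrier, by 1.2 kcal/mol.

For the isobutyl member the barrier in free energy is 8.7 kcal/mol, for the cyclopentyl member it is 11.3 kcal/mol; the isobutyl member's is the lower by 2.6 kcal/mol.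

The change from electronic energy to free energy moves the isobutyl member's barrier by -0.1 kcal/mol and the cyclopentyl member's by +1.3 kcal/mol; the gap between the two, counted as the cyclopentyl member's barrier less the isobutyl member's, changes from +1.2 kcal/mol to +2.6 kcal/mol, by 1.4 kcal/mol.

Across 30 counted pairs of 33 reactions in this class, a barrier's move has a median size of 0.4 kcal/mol, a gap's move one of 0.3 kcal/mol, and eight of ten gaps move by no more than 0.4 kcal/mol; taken over the 16 pairs whose gap is called in electronic energy: the same order in free energy in 16, the other order in none, too close to call in none; this pair is among those counted.

If a further pair of this class is in question, the gap in electronic energy stands for the gap in free energy, give or take 0.4 kcal/mol in eight cases of ten; a single barrier moves further, though by less than twice as much: 0.4 kcal/mol in the median against 0.3 kcal/mol; what is counted is what the change of the kind of energy does to a pair's gap, not the error of the harmonic treatment.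

With 1.4 kcal/mol, the move of this pair's gap lies beyond the allowance of 0.4 kcal/mol; the order of the two holds, with the isobutyl member the lower in electronic energy as in free energy.

How often such an estimate holds was counted on some computed cases of the class; for further cases it may hold less often.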